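What does it take to hand a methyl group from one carbon to another across a chain of four atoms? The case is `[H]/N=[C-:7]/[NH+:6]=[C:9](/C)[CH:8](C)[CH3:4]>>[H]/N=[C:7](/[NH:6]/[C:9](C)=[CH:8]\C)[CH3:4]`. In the reactant `[H]/N=[C-:7]/[NH+:6]=[C:9](/C)[CH:8](C)[CH3:4]`, the methyl carbon C4 is bonded to C8, a carbon that also bears a hydrogen and a second methyl group. C8 is bonded to C9, which carries a methyl group of its own and is drawn with a double bond to the positively charged N6. N6 in turn is bonded to C7, drawn with a negative formal charge and a double bond to a terminal nitrogen bearing one hydrogen. In the product `[H]/N=[C:7](/[NH:6]/[C:9](C)=[CH:8]\C)[CH3:4]`, C4 is attached to C7 and both formal charges are gone.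

Two bonds are therefore made and unmade. C4-C7 forms. C4-C8 breaks. The drawn structures show two adjustments beside them. C9-C8 rises to a double bond. N6-C9 drops to a single bond. The reacting atoms C4, C7, N6, C9 and C8 form a ring of five atoms at the transition state.

How is the methyl carbon held between its two partners at the saddle point? The optimised geometry shows that C4-C7 at the transition state, 2.30 Å, is longer than C4-C8, 2.06 Å. Distances alone do not say how much bonding remains, and for that a definition is needed: bond orders are Wiberg bond orders in the IAO basis and charges are IAO charges, at B3LYP-D3(BJ)/def2-SVP on the data set's geometries. The calculation gives a bond order of 0.37 for C4-C7 at the transition state and a bond order of 0.52 for C4-C8. On how far each has come: C4-C7 has made 36% of its change in bond order, and C4-C8 has made 47% of its change in bond order. What of the two bonds of the chain? The calculation gives a bond order of 1.35 for C9-C8 and a bond order of 1.24 for N6-C9. Does the methyl carbon hold charge while it is shared between C8 and C7? The analysis assigns -0.45 e on C4, beside 0.09 e on C7 and -0.11 e on C8. As to which side the saddle point looks like, on average the two forming and breaking bonds stand at 42% of their change in bond order, and the saddle point is central.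

How high is the barrier, and how do the two sides compare in energy? On conventions, what follows is electronic energy at B3LYP-D3/TZVP in the gas phase wherever nothing else is named, with each barrier counted from the reactant as the data set optimised it on its own. The energies are the RGD1 data set's own, at B3LYP-D3/TZVP; the set assigned the saddle point to this reaction with a trained classifier and reports no path followed from it at a DFT level; bond orders and charges are ours, at B3LYP-D3(BJ)/def2-SVP on the data set's geometries. For the forward step the calculation gives a barrier of 40.3 kcal/mol in electronic energy at B3LYP-D3/TZVP in the gas phase (above the reactant as the data set optimised it on its own). For the two sides set against each other it gives a reaction energy of -49.7 kcal/mol in electronic energy at B3LYP-D3/TZVP in the gas phase (between the molecules of the two sides, each as the data set optimised it on its own). For the way back the calculation gives a reverse barrier of 89.9 kcal/mol in electronic energy at B3LYP-D3/TZVP in the gas phase (above the product as the data set optimised it on its own).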